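Next to the reacting atoms of `CS[C:1](=[S:8])[O:3][CH2:2][CH2:7]c1ncco1>>CS[C:1]([SH:8])=[O:3].c1coc([CH:7]=[CH2:2])n1` sit a methylthio group on C1 and an oxazole ring on C7. As drawn, from left to right, this step is a Chugaev elimination. The reactant, `CS[C:1](=[S:8])[O:3][CH2:2][CH2:7]c1ncco1`, has C1 bound to the methylthio group, double-bonded to S8 and single-bonded to O3. O3 ties C1 to C2, a methylene carbon, and C2 is joined to C7. C7 bears H7, one further hydrogen and the oxazole ring, attached through the ring carbon that lies between the ring's nitrogen and oxygen. The product side holds two molecules. In `CS[C:1]([SH:8])=[O:3]`, C1 carries the methylthio group, a double bond to O3 and a single bond to S8, and S8 bears the former H7. The other product, `c1coc([CH:7]=[CH2:2])n1`, is a vinyl oxazole, with C7 on the ring and C2 as the methylene end of the vinyl group. The one new bond is H7-S8: H7 passes from C7 to S8, and H7-C7 is lost. C2-O3 breaks. C7-C2 rises to a double bond, O3-C1 rises to a double bond, and C1-S8 drops to a single bond. At the transition state, S8, C1, O3, C2, C7 and H7 form a ring of six atoms. By reaction energy is meant the difference between the separate, relaxed molecules of the two sides; the geometries come from B3LYP-D3(BJ)/def2-SVP and stay the same at both levels; the comparison is of electronic energies in the gas phase. This step's reaction energy is 4.2 kcal/mol at B3LYP/def2-SVP and 12.8 kcal/mol at B3LYP-D3(BJ)/def2-SVP; the shift is +8.6 kcal/mol. Among the 148 steps counted for this class, shifts run from +5.4 kcal/mol to +10.0 kcal/mol in eight cases of ten, with a median of +7.6 kcal/mol; among those counted, this step lies inside that span. For a further step of this class, the reaction energy at B3LYP-D3(BJ)/def2-SVP is estimated as the one at B3LYP/def2-SVP plus 7.6 kcal/mol, with a margin of 2.4 kcal/mol, that span's farthest reach from its median; that margin is on the change of level alone. This step by the rule: 4.2 kcal/mol plus 7.6 kcal/mol comes to 11.8 kcal/mol; the value computed at B3LYP-D3(BJ)/def2-SVP is 12.8 kcal/mol; the difference, 1.0 kcal/mol, is inside the margin.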